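Notes on one step. The forecaster had the structures, the bonds that change, the level, the medium and the question; it had no number from the calculation. The step as drawn: `[NH:5]=[CH2:3].[H]/N=[CH:9]\[CH:7](C=C)[NH2:1]>>[H]/[N:1]=[CH:7]\C=C.[H]/N=[CH:9]\[CH2:3][NH2:5]`. Partner A is `[H]/N=[CH:9]\[CH:7]([NH2:1])C=C`, which bears N1, H1, C7 and C9, and partner B is `[CH2:3]=[NH:5]`, which bears C3 and N5. In partner A, N1 carries H1 and is bonded to C7, and C7 carries the vinyl group and is bonded to the imine carbon C9. In partner B, C3 and N5 are joined by a double bond. C3-C9 and N5-H1 are the two bonds that form, and C9-C7 and H1-N1 are the two that break. C7-N1 rises to a double bond and C3-N5 drops to a single bond. The reacting atoms H1, N1, C7, C9, C3 and N5 form a ring of six atoms at the transition state.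

The forecaster reasoned that a strong carbon-carbon sigma bond would have to be stretched before the new bonds could compensate. It reasoned that the vinyl group on C7 should help by conjugating with the developing imine at C7. It argued that the imine at C9 should stabilise the stretched bond. The forecaster concluded that the barrier should sit below that of an unactivated case and that the stretch should still dominate the cost. The forecaster reasoned that the two sides should lie close in energy, since one carbon-carbon sigma bond would be swapped for another and one nitrogen-hydrogen bond for another. It thought that conjugation in the product should add a slight drift downhill. It concluded that the transition state should lie near the middle of the path. The forecaster expected the breaking C9-C7 bond to be clearly stretched there and the forming N5-H1 bond to be partly made.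

Now for the calculation. For what follows, energies are given in electronic energy at B3LYP-D3(BJ)/def2-SVP in the gas phase, unless something else is named, and a barrier is counted from the separated molecules. Between the two sides the calculation gives a reaction energy of -6.9 kcal/mol in electronic energy between the separate, relaxed molecules of the two sides at B3LYP-D3(BJ)/def2-SVP in the gas phase. At this level, the step runs further downhill than the slight drift that the forecaster expected. Each partner pays to reach its transition-state shape, and the electronic distortion energy of partner A at B3LYP-D3(BJ)/def2-SVP in the gas phase, 56.5 kcal/mol, is larger than that of partner B, 10.2 kcal/mol. For the height of the step, the 56.5 kcal/mol of electronic energy to distort partner A, the 10.2 kcal/mol of electronic energy to distort partner B and the electronic interaction energy of -23.1 kcal/mol between them add up to the barrier of 43.6 kcal/mol in electronic energy above the separated molecules at B3LYP-D3(BJ)/def2-SVP in the gas phase. The blind forecast of 33.0 kcal/mol for the barrier in electronic energy above the separated molecules at B3LYP-D3(BJ)/def2-SVP in the gas phase was 10.6 kcal/mol too low.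

On the frontier orbitals, the gap from the HOMO of partner B to the LUMO of partner A, 6.7 eV, is larger than the gap from the HOMO of partner A to the LUMO of partner B, 6.3 eV.

Geometry next. For the new carbon-carbon bond, the computed path has C3-C9 measuring 1.52 Å at the product end of the path and C3-C9 measuring 1.98 Å at the transition state. For the nitrogen-hydrogen bond on the amine side, the geometry shows H1-N1 measuring 1.03 Å at the reactant end of the path and H1-N1 measuring 1.10 Å at the transition state. The breaking carbon-carbon bond comes with C9-C7 measuring 1.54 Å at the reactant end of the path and C9-C7 measuring 2.19 Å at the transition state. The forecast of 2.10 Å for C9-C7 was 0.09 Å too short, which counts as a hit. The new bond to H1 has N5-H1 measuring 1.02 Å at the product end of the path and N5-H1 measuring 1.55 Å at the transition state. The forecast of 1.32 Å for N5-H1 was 0.23 Å too short.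

Now the electronic side. Here by bond order is meant the Wiberg bond order in the IAO basis, by charge the IAO charge. Across the two partners, partner A has given up 0.15 e of charge at the transition state, and partner B has taken up 0.15 e of charge at the transition state. The forming pair stands at a bond order of 0.48 for C3-C9 at the transition state and a bond order of 0.24 for N5-H1. The breaking pair stands at a bond order of 0.33 for C9-C7 and a bond order of 0.66 for H1-N1. The two carbon-nitrogen bonds that change order have a bond order of 1.38 for C7-N1 and a bond order of 1.49 for C3-N5. In terms of progress, C3-C9 has made 48% of its change in bond order, and C9-C7 has made 65% of its change in bond order. On the hydrogen's two bonds, N5-H1 has made 22% of its change in bond order, and H1-N1 has made 24% of its change in bond order. The path runs in one stage. As for the sequence, along the path C9-C7 changes before H1-N1, and along the path H1-N1 and N5-H1 change together. The four forming and breaking bonds have made 40% of their change in bond order on average at the transition state. The blind forecast that the transition state would be central holds: the transition state is central. On the same geometries the more reliable ωB97M-V/def2-TZVP gives this step a barrier of 57.1 kcal/mol.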